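`c1ccc2c(c1-c1c(C#N)cc[c:1](c1)[N:4]([C:3]([c:7]1cccc[cH:5]1)=[O:2])[CH2:6]c1cncn1C)cccc2`

The rings first: an imidazole with a methyl on one nitrogen reaches N4 through the methylene C6, a benzene ring sits directly on N4 at C1, and a plain phenyl ring hangs on the carbonyl carbon C3 through C7. The ring at C1 has a cyano group para to C1, and a naphthalene ring system sits beside that cyano group. Drawn out: `c1ccc2c(c1-c1c(C#N)cc[c:1](c1)[N:4]([C:3]([c:7]1cccc[cH:5]1)=[O:2])[CH2:6]c1cncn1C)cccc2`. The bond to watch is C3-N4, joining the carbonyl carbon to the amide nitrogen. The step is a rotation about the bond from carbon to nitrogen of an N-aryl amide. Start and end share one drawing. The neural network potential OrbMol v2 yielded the energies and structures.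

The forecaster saw a tertiary amide bond with two bulky groups on nitrogen and reasoned that turning it broke the conjugation between the nitrogen lone pair and the carbonyl. The start was taken as the usual form for such amides, with the aryl ring loosely stacked against the benzoyl ring and its electron cloud kept away from the oxygen lone pairs. The end form brought repulsion at the oxygen and crowding between the imidazolylmethyl group and the benzoyl ring, so the forecaster called it uphill, though only mildly, as the cyano group thinned the ring's electron density and the naphthyl group sat remote. For the barrier, the forecaster started from a simple tertiary benzamide and came down, as the cyano-bearing ring also pulled on the lone pair, weakening amide resonance and helping the twisted saddle. Ground-state strain and the lack of polar stabilisation in the gas phase pushed the same way. At the saddle, the forecaster pictured nitrogen going pyramidal and the bond stretching as it lost its partial double character.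

Now the calculation. The potential aims to copy ωB97M-V in def2-TZVPD. Geometry first. At the outset C3-N4 is 1.39 Å, at the top 1.44 Å, at the finish 1.38 Å. At the outset the total of the bond angles around N4 is 360°, at the top about 355°, at the finish 360°. The torsion angle O2-C3-N4-C6 goes from about 15° at the outset to 102° at the top and to about 165° at the finish. At the top the torsion O2-C3-N4-C1 comes to -95°; it is about -160° at the outset and about -10° at the finish. C6 and C1 trade places: C6 is on the side of O2 at the outset, C1 at the finish. At the top C6 and C1 straddle the carbonyl plane and lean away from O2. Now the side groups. C3-C7 turns as well on the way. At the outset the tilt about C3-C7, counted from flat, is about 35°, at the top about 10°, at the finish about 45°. At the top C3-C7 is 1.49 Å; it is 1.50 Å at the outset and 1.50 Å at the finish. N4-C1 turns as well on the way. Then the energies. Values are gas-phase electronic energy, counted from the starting form. The climb comes to an 11.5 kcal/mol barrier. The path started from a single initial conformer. The profile also carries 7.4 kcal/mol for the reverse step. The second minimum sits 4.1 kcal/mol above the first. Just one of the two ways over the top was calculated. Time for the scorecard. For the barrier the guess was 13.5 kcal/mol, 2.0 kcal/mol too high. For end minus start the forecast was 2.0 kcal/mol, 2.1 kcal/mol too low. For the axis at the transition state the guess, 1.44 Å, equals what was computed.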